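Question: how far along its path does the saddle point of this step lie, how does that go with the reaction energy, and does the step go with its class?

The ring of atoms in which the bonds change is read from the reaction as drawn: `C1C[N+:7]([O-:3])=[CH:9]C1.FC(F)(F)[C:6]#[N:8]>>FC(F)(F)[C:6]1=[N:8][C@@H:9]2CCC[N:7]2[O:3]1`. At the saddle point the reacting atoms O3, N7, C9, N8 and C6 form a ring of five atoms. As drawn, from left to right, this step is a 1,3-dipolar cycloaddition of a nitrone to a nitrile.

The nitrone is `[O-:3][N+:7]1=[CH:9]CCC1`. Its own ring, as drawn, holds five atoms: one nitrogen and four carbons, three of these carbons being methylene groups. In the labelled structure N7 is that ring nitrogen, with a formal positive charge. N7 carries O3, which has a formal negative charge, and is joined by a double bond to C9. C9 is the one ring carbon that bears a single hydrogen, and its other neighbour is a methylene group. A methylene group also sits on N7. The reacting ends of this molecule are therefore O3 and C9, linked through N7.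

The nitrile is `[N:8]#[C:6]C(F)(F)F`. C6 and N8 are joined by a triple bond. C6 bears the trifluoromethyl group, and N8 bears no substituent.

The product is `FC(F)(F)[C:6]1=[N:8][C@@H:9]2CCC[N:7]2[O:3]1`. Two bonds form, and they join the two molecules at both ends: C9-N8 is one new bond, and O3-C6 is the other. C9-N7 drops to a single bond. N8-C6 goes from a triple bond to a double bond, and the trifluoromethyl group stays on C6. The drawn product carries no formal charges. C9 now has four different neighbours: N7, N8, a methylene group and its hydrogen. It is drawn with one definite configuration. The two rings of the product share the C9-N7 bond.

At B3LYP-D3(BJ)/def2-SVP in the gas phase: electronic energies, counted from the complex of the two partners; a bond's progress is the share made of its change in Wiberg bond order between the path's two ends. 10.1 kcal/mol up to the saddle point, -22.6 kcal/mol from end to end of the path. The saddle point has C9-N8 at 2.18 Å (bond order 0.32) and O3-C6 at 1.76 Å (bond order 0.51). 38%: so far, on the mean, the two forming bonds have come at the saddle point; over 68 steps of the class, computed alike, the median is 40%, and the middle eight tenths run from 36% to 41%: this step lies inside that span. Up to a reaction energy of -16.6 kcal/mol, their median, these steps make up the more downhill half, with saddle points at a median of 39%; the other half at 41%: in this class the bonds have come less far at the saddle points of the more downhill steps; this step is of the more downhill half. Its class beside two others computed alike, in the order of their median reaction energies; each gives that median and the median of how far the bonds have come at the saddle points: 76 steps of the kind a diimide reduction of an alkyne: -89.2 kcal/mol, 16%; this step's own class, 68 steps: -16.6 kcal/mol, 40%; 117 steps of the kind a four-centre beta-elimination of a 2-substituted ethylsilane: -7.2 kcal/mol, 54%. On a next step of this step's class allow for 4 points to either side of the class's median: eight of ten or more of its steps lie within that; less far the more downhill that next step is.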